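The bonds to be made and broken are read from the reaction as drawn, `COC(OC)[CH2:1][CH2:9][Se@:7](C)=[O:6]>>COC(OC)[CH:1]=[CH2:9].C[Se:7][OH:6]`: H1-O6 forms, while H1-C1 and C9-Se7 break. The step drawn here, read from left to right, is a selenoxide syn elimination. The reactant, `COC([CH2:1][CH2:9][Se@:7](C)=[O:6])OC`, has Se7 as its selenium atom, which carries a methyl group, the oxygen O6 and the methylene carbon C9, and it is drawn with a defined configuration. C9 is bonded to C1, also a methylene carbon, and C1 holds H1 and the acetal carbon with its two methoxy groups. H1 passes from C1 to O6, the oxygen on the selenium that holds C9. C1-C9 rises to a double bond, and the selenium-oxygen bond, drawn double on the left, is drawn single on the right. The carbon product, `[CH2:9]=[CH:1]C(OC)OC`, is a terminal alkene: C9 is its end methylene, with two hydrogens and no selenium, and C1 is the alkene carbon that bears the acetal carbon. The selenium product, `C[Se:7][OH:6]`, has the methyl group and O6 on Se7, and O6 carries the former H1. Nothing was optimised in a solvent model: the gas-phase geometries are kept, and the energy in such a model is computed on them as they are; one level serves throughout, B3LYP-D3(BJ)/def2-SVP, and the energies are electronic; each barrier stands above the reactant at its lowest located minimum. This step's barrier stands at 19.2 kcal/mol in the gas phase and at 21.4 kcal/mol in a conductor-like polarizable continuum model of acetonitrile, and the shift is +2.2 kcal/mol. Looking at all 134 counted steps of this class, the median of the shifts is +2.1 kcal/mol, and +0.8 kcal/mol to +3.0 kcal/mol is the span of eight in ten; this step, itself counted, lies within that span. Where a further step of this class comes in, to get the barrier in the conductor-like model of acetonitrile, add 2.1 kcal/mol to the one in the gas phase; the margin that goes with the estimate is 1.3 kcal/mol (so far does the span reach from its median); such a margin leaves the continuum model's own error aside; with 1.3 kcal/mol of margin on 2.1 kcal/mol, eight cases of ten share the sign of the shift, while its size runs from +0.8 kcal/mol to +3.0 kcal/mol. Taking this step as the case, 19.2 kcal/mol plus 2.1 kcal/mol is 21.3 kcal/mol, and the calculation in the conductor-like model of acetonitrile has 21.4 kcal/mol; the two lie 0.1 kcal/mol apart, inside the margin; with nothing added the gap would be 2.2 kcal/mol.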